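The forecaster saw only the two drawn structures, the bonds that change, and the level and medium asked for; it saw no computed length, bond order or energy. The reaction is `C[C:9]1=[CH:8][CH:5]=[CH:2]C1.N#C[C:4](C#N)=[CH2:6]>>C[C@:9]12C[C@H:2]([CH:5]=[CH:8]1)[C:4](C#N)(C#N)[CH2:6]2`, and partner A is `C[C:9]1=[CH:8][CH:5]=[CH:2]C1`, which bears C2, C5, C8 and C9, and partner B is `[CH2:6]=[C:4](C#N)C#N`, which bears C4 and C6. As drawn, partner A is a five-membered ring holding two conjugated double bonds, with a methyl group on the terminus C9 and a hydrogen on the other terminus, C2. Partner B is a single alkene: C4 carries both cyano groups and C6 is a plain methylene end. Two new bonds form, C9-C6 and C2-C4, and the reacting atoms close a ring of six at the transition state.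

The forecaster reasoned that the two cyano groups polarise the alkene, and that its empty orbital would be concentrated on the methylene carbon. It reasoned that the ring diene donates through its termini, so the bond to the methylene carbon should develop ahead of the bond to the dicyano carbon. The forecaster argued that negative charge growing on the dicyano carbon would be stabilised by both cyano groups, so that a very uneven approach could be tolerated. One forming bond was therefore expected at an ordinary forming-bond distance, and the other was expected to remain long. The forecaster thought that the methyl group would both hamper the shorter contact and improve donation, and that the two effects should roughly cancel. A dienophile so activated, meeting a diene locked in its reactive shape, should in the forecaster's view give a low barrier. With one bond partly made and the other scarcely started, the saddle point was expected to lie near the reactants.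

The geometry comes before any energy. At the methyl-bearing terminus the optimised saddle point has a C9-C6 distance of 2.01 Å at the transition state; the forecast of 2.12 Å for C9-C6 came out 0.11 Å too long, which counts as a hit. The contact at the dicyano carbon shows a C2-C4 distance of 2.57 Å. The forecast of 2.82 Å for C2-C4 came out 0.25 Å too long.

How far has each bond come? For this question, bond orders are Wiberg bond orders in the IAO basis and charges are IAO charges, at B3LYP-D3(BJ)/def2-SVP. By that measure C9-C6 has made 49% of its change in bond order at the transition state, whereas C2-C4 has made 21% of its change in bond order. In the calculation, on average the two forming bonds stand at 35% of their change in bond order. On the place of the saddle point along the path, the blind forecast that the transition state would be early holds: this is an early transition state.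

The height of the saddle point remains. The convention is this: unless something else is named, an energy here is an electronic energy at PBE0-D3(BJ)/def2-SVP on geometries from B3LYP-D3(BJ)/def2-SVP in the gas phase, and a barrier is counted from the separated molecules. A split of the energy into parts is available for the saddle point: the 15.7 kcal/mol of electronic energy to distort partner A, the 11.0 kcal/mol of electronic energy to distort partner B and the electronic interaction energy of -25.0 kcal/mol between them add up to the barrier of 1.7 kcal/mol in electronic energy above the separated molecules at B3LYP-D3(BJ)/def2-SVP in the gas phase. A second single-point calculation on the same geometries gives a barrier of 4.7 kcal/mol in electronic energy above the separated molecules at B3LYP-D3(BJ)/def2-TZVP//B3LYP-D3(BJ)/def2-SVP in the gas phase. A different functional yields a barrier of 5.8 kcal/mol in electronic energy above the separated molecules at ωB97X-D/6-311+G(d,p)//B3LYP-D3(BJ)/def2-SVP in the gas phase. The remaining single-point calculation comes to a barrier of -1.2 kcal/mol in electronic energy above the separated molecules at PBE0-D3(BJ)/def2-SVP//B3LYP-D3(BJ)/def2-SVP in the gas phase. Concerning that height, the blind forecast of 9.5 kcal/mol for the barrier in electronic energy above the separated molecules at PBE0-D3(BJ)/def2-SVP//B3LYP-D3(BJ)/def2-SVP in the gas phase came out 10.7 kcal/mol too high.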